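I start with what is drawn. The diene is `C=CC(=C)Cl`, with labels `Cl[C:5]([CH:6]=[CH2:4])=[CH2:9]`. Chlorine sits on C5, an inner carbon of the diene. C4 and C9 are its two methylene ends, and C6 bears only hydrogen. The other molecule is `C=CC(=O)OC`, with labels `COC(=O)[CH:7]=[CH2:1]`. Its methyl ester group sits on C7, and C1 is a plain methylene end.

Now the bonds. C4-C1 forms. C9-C7 forms. C4-C6 drops to a single bond, C5-C9 drops to a single bond, and C1-C7 drops to a single bond. C6-C5 rises to a double bond. The product is `COC(=O)[C@@H:7]1[CH2:1][CH2:4][CH:6]=[C:5](Cl)[CH2:9]1`, a cyclohexene with chlorine on the new double bond. C9 lies between the chlorine-bearing C5 and the ester-bearing C7.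

At the saddle point the reacting atoms form a ring of six atoms. The diene is s-cis there, and the approach is exo. The saddle point and the minima on both sides were optimised at B3LYP-D3(BJ)/def2-SVP. Every other level is a single point on those structures.

How high is the barrier, and how does the number depend on the level that is named with it? I fix the convention before any energy: unless something else is named, an energy here is an electronic energy at B3LYP-D3(BJ)/def2-SVP in the gas phase, and a barrier is counted from the separated molecules.

I take the shifts one level at a time, starting with the one that keeps the basis set. In the calculation, going from B3LYP-D3(BJ)/def2-SVP to PBE0-D3(BJ)/def2-SVP//B3LYP-D3(BJ)/def2-SVP, in electronic energy in the gas phase, lowers the barrier, counted from the separated molecules, by 1.8 kcal/mol. With that name and the other basis set, going from B3LYP-D3(BJ)/def2-SVP to PBE0-D3(BJ)/def2-TZVP//B3LYP-D3(BJ)/def2-SVP, in electronic energy in the gas phase, moves the barrier, counted from the separated molecules, by 0.1 kcal/mol, which counts as about the same. Next name: going from B3LYP-D3(BJ)/def2-SVP to ωB97X-D/def2-SVP//B3LYP-D3(BJ)/def2-SVP, in electronic energy in the gas phase, raises the barrier, counted from the separated molecules, by 4.1 kcal/mol. Then going from B3LYP-D3(BJ)/def2-SVP to M06-2X/def2-TZVP//B3LYP-D3(BJ)/def2-SVP, in electronic energy in the gas phase, raises the barrier, counted from the separated molecules, by 5.3 kcal/mol. One level is left: going from B3LYP-D3(BJ)/def2-SVP to ωB97M-V/def2-TZVP//B3LYP-D3(BJ)/def2-SVP, in electronic energy in the gas phase, raises the barrier, counted from the separated molecules, by 6.3 kcal/mol.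

Now the barriers themselves. My own starting level has a 10.9 kcal/mol barrier in electronic energy above the separated molecules at B3LYP-D3(BJ)/def2-SVP in the gas phase. The single point next in my order yields a 9.2 kcal/mol barrier in electronic energy above the separated molecules at PBE0-D3(BJ)/def2-SVP//B3LYP-D3(BJ)/def2-SVP in the gas phase. After it I write down an 11.0 kcal/mol barrier in electronic energy above the separated molecules at PBE0-D3(BJ)/def2-TZVP//B3LYP-D3(BJ)/def2-SVP in the gas phase. The fourth entry is a 15.0 kcal/mol barrier in electronic energy above the separated molecules at ωB97X-D/def2-SVP//B3LYP-D3(BJ)/def2-SVP in the gas phase. Then I have a 16.2 kcal/mol barrier in electronic energy above the separated molecules at M06-2X/def2-TZVP//B3LYP-D3(BJ)/def2-SVP in the gas phase. I close the series with a 17.2 kcal/mol barrier in electronic energy above the separated molecules at ωB97M-V/def2-TZVP//B3LYP-D3(BJ)/def2-SVP in the gas phase.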